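On seeing the structures, the forecaster thought that the two ends of the aldehyde group would not behave alike. The step in question is drawn as `[CH2:1]=[CH:5][CH:7]=[CH2:2].N#Cc1cccc([CH:9]=[O:4])c1>>N#Cc1cccc([C@H:9]2[CH2:1][CH:5]=[CH:7][CH2:2][O:4]2)c1`. As drawn, from left to right, this step is a hetero-Diels-Alder reaction of a diene with a heterodienophile. Partner A is `[CH2:1]=[CH:5][CH:7]=[CH2:2]`, which bears C1, C2, C5 and C7, and partner B is `N#Cc1cccc([CH:9]=[O:4])c1`, which bears O4 and C9. Two bonds form, C1-C9 and C2-O4, and a six-membered ring containing O4 closes. In the same step C5-C7 rises to a double bond, and C1-C5, C7-C2 and C9-O4 each drop to a single bond. The aromatic ring attached to C9 carries a cyano group in the meta position.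

The forecaster reasoned that the cyano group would drain the ring, which would leave C9 poor in electrons. It reasoned that O4 would be the electron-rich end of the carbonyl group. The forecaster concluded that the reacting end of the diene would therefore prefer C9. It expected C1-C9 to be distinctly more advanced than C2-O4 at the saddle point. C2-O4 was thought to be the weaker bond to develop, since oxygen should be reluctant to give up electron density to a diene carbon. The forecaster judged the diene to be unactivated and the aldehyde to be only moderately polarized. With no catalyst or acid present, it reasoned that the barrier should exceed that of an all-carbon analogue. Both forming distances were expected to remain away from their final values, and the forecaster concluded that the transition state would lie in the middle of the path.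

The calculation can now speak to each of these points in turn, beginning with the energy of the step. For the energies, unless the sentence names something else, read every energy as electronic energy at PBE0-D3(BJ)/def2-TZVP on geometries from B3LYP-D3(BJ)/def2-SVP in the gas phase and every barrier as measured from the separated molecules. The climb to the saddle point comes out as a 19.1 kcal/mol barrier above the separated molecules, in electronic energy at PBE0-D3(BJ)/def2-TZVP//B3LYP-D3(BJ)/def2-SVP in the gas phase. The blind forecast of 27.0 kcal/mol for the barrier in electronic energy above the separated molecules at PBE0-D3(BJ)/def2-TZVP//B3LYP-D3(BJ)/def2-SVP in the gas phase turned out 7.9 kcal/mol too high. Across the whole step, the calculation records a reaction energy that comes to -28.2 kcal/mol between the separate, relaxed molecules of the two sides, in electronic energy at PBE0-D3(BJ)/def2-TZVP//B3LYP-D3(BJ)/def2-SVP in the gas phase.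

The structure at the top of the climb has a single imaginary frequency of 539i cm-1. Its bonding is best described next, and for that description the charges are IAO charges and the bond orders are of Wiberg's kind, in the IAO basis, at B3LYP-D3(BJ)/def2-SVP. The two new links carry a C1-C9 bond order of 0.45 at the transition state and a C2-O4 bond order of 0.40. Within partner A, the three carbon-carbon links carry a C5-C7 bond order of 1.44, a C1-C5 bond order of 1.41 and a C7-C2 bond order of 1.43. The carbonyl link of partner B stands at a C9-O4 bond order of 1.41. Expressed as progress, C1-C9 has made 44% of its change in bond order, and C2-O4 has made 41% of its change in bond order. On average the two forming bonds stand at 43% of their change in bond order. As to the position of the saddle point along the path, the blind forecast that the transition state would be central holds: this is a central transition state.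

The relation between the two new bonds comes next. At the transition state, C1-C9 and C2-O4 are about equally far along, with a synchronicity of 0.96 at the transition state. The two bonds are thus more evenly advanced than the forecaster expected when it put C1-C9 distinctly ahead. The path has a single stage, and along the path C1-C9 and C2-O4 change together. Charge passes between the two molecules as well: partner A has given up 0.22 e of charge at the transition state, and partner B has taken up 0.22 e of charge at the transition state.

There remain the distances themselves. In the closed ring, the two new bonds have a C1-C9 distance of 1.53 Å at the product end of the path and a C2-O4 distance of 1.42 Å. The saddle point has a C1-C9 distance of 2.09 Å at the transition state. The forecast of 2.02 Å for C1-C9 turned out 0.07 Å too short, which counts as a hit. The carbon-oxygen contact in the same structure has a C2-O4 distance of 1.97 Å. The forecast of 2.45 Å for C2-O4 turned out 0.48 Å too long.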